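How does propyne add to `O=C=CC(=O)c1ccc(Br)cc1`, and how high is the barrier for each way round?

Good question; let us begin with the drawings. In `Brc1ccc([C:8]([CH:4]=[C:2]=[O:10])=[O:6])cc1` the bromophenyl ring sits on C8. That carbon also carries the acyl oxygen O6 and is joined to C4, which bears a hydrogen. C4 is joined in turn to the ketene carbon C2, and C2 carries O10. In `C[C:5]#[CH:3]` the triple bond joins C5, which bears the methyl group, to C3, which bears a hydrogen.

The chain from O6 through C8 and C4 to C2 has two ends, and the alkyne has two ends, so they can pair up in two ways. The product drawn on each path holds a six-membered ring with one oxygen in it. The path called substituted carbon at acyl oxygen forms O6-C5 and C2-C3 and ends at `C[c:5]1[cH:3][c:2](=[O:10])[cH:4][c:8](-c2ccc(Br)cc2)[o:6]1`, with the methyl-bearing carbon beside the ring oxygen. The path called substituted carbon at ketene carbon forms O6-C3 and C2-C5 and ends at `C[c:5]1[cH:3][o:6][c:8](-c2ccc(Br)cc2)[cH:4][c:2]1=[O:10]`, with the methyl-bearing carbon beside the carbonyl carbon C2.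

What might one look for from these structures alone? The forecaster reasoned that the cumulated carbonyl would pull density away from C2 and that O6 would donate its lone pair. It reasoned that the methyl group would make C3 the electron-rich end of the triple bond and C5 the end better able to bear positive charge. The forecaster judged that C3 on C2 with C5 on O6 would be the matched pairing and that the reverse would be mismatched. The forecaster reasoned that electronics would set the gap between the two paths. The forecaster expected that the substituted carbon at acyl oxygen path would have the lower barrier.

Barriers are counted from the separated molecules; unless something else is named they are given in electronic energy, in the gas phase, at ωB97M-V/def2-TZVP//B3LYP-D3(BJ)/def2-SVP. On the order of the two barriers, the blind forecast that the substituted carbon at acyl oxygen path would have the lower barrier holds: the barrier in electronic energy above the separated molecules at ωB97M-V/def2-TZVP//B3LYP-D3(BJ)/def2-SVP in the gas phase on the substituted carbon at ketene carbon path, 24.5 kcal/mol, is higher than that on the substituted carbon at acyl oxygen path, 19.6 kcal/mol. As to the size of the gap, the blind forecast of 3.0 kcal/mol for the gap by which the substituted carbon at acyl oxygen path would lie below the other, both barriers taken in electronic energy above the separated molecules at ωB97M-V/def2-TZVP//B3LYP-D3(BJ)/def2-SVP in the gas phase, came out 1.9 kcal/mol too small, which counts as a hit.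

The substituted carbon at acyl oxygen path is favoured over the substituted carbon at ketene carbon path, of the paths computed. Set side by side, the barrier in electronic energy above the separated molecules at ωB97M-V/def2-TZVP//B3LYP-D3(BJ)/def2-SVP in the gas phase of the substituted carbon at ketene carbon path lies 4.9 kcal/mol above that of the substituted carbon at acyl oxygen path.

Now we can look inside the two transition states. The bond orders are of Wiberg's kind, in the IAO basis, at B3LYP-D3(BJ)/def2-SVP. The optimised structure on the acyl oxygen side has lengths of 2.35 Å for O6-C5 and 1.98 Å for C2-C3 at the transition state of the substituted carbon at acyl oxygen path. There, C2-C3 is further along than O6-C5 at the transition state of the substituted carbon at acyl oxygen path. The ketene carbon side has lengths of 2.19 Å for O6-C3 and 2.09 Å for C2-C5 at the transition state of the substituted carbon at ketene carbon path.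

How far have the forming bonds come at these two saddle points? The mean share of their change in bond order that the two forming bonds have made at the transition state of the substituted carbon at acyl oxygen path, 24%, and that at the transition state of the substituted carbon at ketene carbon path, 24%, are about the same, and the transition state is early in both paths.

How evenly do the two forming bonds share that progress? The synchronicity at the transition state of the substituted carbon at ketene carbon path, 0.69, is larger than that at the transition state of the substituted carbon at acyl oxygen path, 0.45.

Beside the barriers you already have stands a second pair: the barrier in electronic energy above the separated molecules at B3LYP-D3(BJ)/def2-SVP in the gas phase on the substituted carbon at ketene carbon path, 16.3 kcal/mol, is higher than that on the substituted carbon at acyl oxygen path, 12.0 kcal/mol.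

For the two products, the reaction energy in electronic energy between the separate, relaxed molecules of the two sides at ωB97M-V/def2-TZVP//B3LYP-D3(BJ)/def2-SVP in the gas phase on the substituted carbon at ketene carbon path, -55.4 kcal/mol, is higher than that on the substituted carbon at acyl oxygen path, -57.3 kcal/mol.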